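Read off `C/[N:6]=[N+:4](\C)[N-:1]C1CC1.C[C:9]#[CH:5]>>C[N:6]1[N:4](C)[N:1](C2CC2)[C:9](C)=[CH:5]1`, the bonds to make are N6-C5 and N1-C9, and no pair of bonded atoms comes apart. The step drawn here, read from left to right, is a 1,3-dipolar cycloaddition of an azimine to an alkyne. On the left stands the azimine, an open chain of three nitrogens, N6, N4 and N1. N6 carries a methyl group and is double-bonded to N4; N4 carries a second methyl group and the formal positive charge; N1 carries the formal negative charge and a cyclopropyl group. The other molecule is propyne: C9 bears a methyl group, C5 bears a hydrogen, and a triple bond joins the two. On the right stands one neutral molecule built on a ring of five atoms: N6, N4, N1, C9 and C5. The new bond N6-C5 joins the end nitrogen bearing a methyl group to the alkyne carbon bearing the hydrogen. The new bond N1-C9 joins the nitrogen bearing the cyclopropyl group to the alkyne carbon bearing the methyl group. N6-N4 drops to a single bond. C5-C9 is a double bond in the product. One set of geometries, optimised at B3LYP-D3(BJ)/def2-SVP, serves both levels; electronic energies in the gas phase are used throughout; a reaction energy is the difference between the separate, relaxed molecules of the two sides. For this step the calculation gives a reaction energy of -52.7 kcal/mol at M06-2X/def2-TZVP and of -55.4 kcal/mol at ωB97M-V/def2-TZVP; that is a shift of -2.7 kcal/mol. In this class, with 413 steps counted, the same change of level shifts the reaction energy by -2.8 kcal/mol in the median, by -3.7 kcal/mol to -1.8 kcal/mol in eight of ten; this step is among those counted and lies inside that span. Given a further step of the class, take 2.8 kcal/mol off its reaction energy at M06-2X/def2-TZVP to estimate the one at ωB97M-V/def2-TZVP, give or take 1.0 kcal/mol (how far that span reaches from its median); the margin tells how well the one level can stand in for the other in this class, not how accurate either is. Worked on this step, -52.7 kcal/mol less 2.8 kcal/mol makes -55.5 kcal/mol, against -55.4 kcal/mol at ωB97M-V/def2-TZVP, 0.1 kcal/mol away, inside the margin.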